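`C[C:5]1(C)[CH:8]=[CH:7][CH:3]=[CH:9][S:1]1>>C[C:5](C)=[CH:8]/[CH:7]=[CH:3]\[CH:9]=[S:1]`

`C[C:5]1(C)[S:1][CH:9]=[CH:3][CH:7]=[C:8]1C#N>>C[C:5](C)=[C:8](C#N)/[CH:7]=[CH:3]\[CH:9]=[S:1]`

The two reactions shown share their class: either one, taken from left to right as drawn, is a six-electron ring opening of a 2H-thiopyran, in which the bond from sulfur to the saturated ring carbon breaks, to an open-chain thiocarbonyl compound with a cis middle double bond.

Same in the hydrogen member and the cyano member: the left-hand side is a six-membered ring with one sulfur atom, two ring double bonds and one saturated ring carbon, which carries two methyl groups. Reading the labels round that ring: S1 is bonded to C5 and C9, C5 to C8, C8 to C7, C7 to C3, C3 to C9. The right-hand side of each is an open chain, with S1 at one end and C5 at the other. S1-C5 breaks. What the right-hand side has new are double bonds where the left-hand side has single ones. S1-C9 rises to a double bond, giving the thiocarbonyl end. C7-C3 rises to a double bond in the middle of the chain. C5-C8 rises to a double bond at the dimethyl end. C8-C7 drops to a single bond, and C3-C9 drops to a single bond too. The one changed group stands on C8: a hydrogen in the hydrogen member, the cyano group in the cyano member. On both sides it sits on C8, an atom whose bonds change, and C8 is next to C5, one end of the broken bond.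

A reaction energy is, for both members, the difference between the reactant and the product, each at its lowest located minimum, left-hand side subtracted from right-hand side; which member has the lower, that is the more negative, reaction energy is said only for differences above 1.0 kcal/mol; the same structures, those optimised in the gas phase, are used in both media; neither the kind of energy nor the level changes: each number is an electronic reaction energy at B3LYP-D3(BJ)/def2-SVP.

For the reaction energy in the gas phase the calculation returns 10.9 kcal/mol for the hydrogen member and 18.1 kcal/mol for the cyano member; the two differ by 7.2 kcal/mol, with the hydrogen member the lower.

Taken in a conductor-like polarizable continuum model of toluene, the reaction energy is 9.6 kcal/mol in the hydrogen member's case and 17.3 kcal/mol in the cyano member's, so that the hydrogen member lies 7.7 kcal/mol lower.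

Run the cyano member's reaction forwards and the hydrogen member's backwards, on paper: the energy of that exchange is the cyano member's reaction energy less the hydrogen member's.

Between the gas phase and the conductor-like model of toluene the shifts in reaction energy are -1.3 kcal/mol for the hydrogen member, -0.8 kcal/mol for the cyano member: the difference goes from +7.2 kcal/mol to +7.7 kcal/mol, a change of 0.5 kcal/mol.

Within the class (222 counted pairs from 205 reactions), signs aside, the median is 0.7 kcal/mol for a reaction energy's shift and 0.3 kcal/mol for a difference's change, and 0.6 kcal/mol bounds the change in eight pairs out of ten; a lower member is named in the gas phase in 181 pairs; in the conductor-like model of toluene that member stays lower in 177, gives way in none, and the call is too close in 4; the pairs counted for the class include this pair.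

For one more pair from the class, take the difference in the conductor-like model of toluene to be its value in the gas phase: within 0.6 kcal/mol of that value eight times out of ten; in 177 of the 181 ranked pairs the lower member stays the same; single reaction energies are shifted at least twice as much, 0.7 kcal/mol against 0.3 kcal/mol in the median; what is measured is the change of medium, not the error of the continuum model.

Carried over unchanged, this pair's difference would be off by 0.5 kcal/mol, within the 0.6 kcal/mol allowed; in the gas phase as in the conductor-like model of toluene, the lower reaction energy belongs to the hydrogen member.

How often such an estimate holds was counted on some computed cases of the class; for further cases it may hold less often.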